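The forecaster thought at once of a vinyl group hopping over one carbon, from the imine carbon to the ketene carbon. The reactant is `[H]/[N:3]=[C:5](/[CH:1]=[C:6]=O)[CH:9]=C` and the product is `C=[CH:9][C:6](=O)[CH:1]=[C:5]=[NH:3]`. Read off the drawings, C9 is the inner carbon of the vinyl group. In the reactant it is bonded to C5, the carbon that carries the imine nitrogen N3. In the product it is bonded to C6, the carbon that carries the oxygen. C5-C9 breaks and C9-C6 forms. C1 stands between C5 and C6 in both drawings, so the reacting atoms C5, C1, C6 and C9 make a ring of four at the saddle point.

The forecaster reasoned that such a tight shift of a carbon group over a single atom should be costly. It thought the ketene carbon would accept C9 readily, so that bonding to C6 could begin while C9 was still held by C5. It reasoned that the nitrogen lone pair would feed C5 as the old bond loosened, so that the vinyl group could move over with some carbanion character and would not need a clean homolysis. The forecaster judged the vinyl group an ordinary migrating group that would bring no special help. The forecaster concluded that these points should keep the barrier away from the extreme. On the geometry, the forecaster argued that the ketone gained would pull the saddle point toward the reactant side, but that the bridging arrangement should hold it in the middle. The forecaster pictured both changing bonds as stretched, and it expected the breaking one to be the tighter of the two.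

Now the saddle point as the calculation has it. The geometry there shows lengths of 1.75 Å for C9-C6 and 1.83 Å for C5-C9 at the transition state. The guess that the breaking bond would be the tighter of the two does not hold. For what follows, the charges are IAO charges and the bond orders are of Wiberg's kind, in the IAO basis, at B3LYP-D3(BJ)/def2-SVP on the data set's geometries. The calculation gives a bond order of 0.61 for C9-C6 at the transition state and a bond order of 0.52 for C5-C9. On how far each has come: C9-C6 has made 61% of its change in bond order, and C5-C9 has made 49% of its change in bond order. The rest of the ring shows a bond order of 1.30 for C5-C1 and a bond order of 1.32 for C1-C6, and the bond to nitrogen shows a bond order of 1.94 for C5-N3. As for where the charge sits, the calculation gives a charge of -0.22 e on C9, a charge of 0.26 e on C5 and a charge of 0.38 e on C6.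

The next question is what this four-membered arrangement costs. For the energies, the level is B3LYP-D3/TZVP in the gas phase and the energies are given in electronic energy, unless something else is named; a barrier is counted from the reactant as the data set optimised it on its own. The energies are the RGD1 data set's own, at B3LYP-D3/TZVP; the set assigned the saddle point to this reaction with a trained classifier and reports no path followed from it at a DFT level; bond orders and charges are ours, at B3LYP-D3(BJ)/def2-SVP on the data set's geometries. The calculation gives a 47.9 kcal/mol barrier in electronic energy at B3LYP-D3/TZVP in the gas phase (above the reactant as the data set optimised it on its own). Between the two sides it gives a reaction energy of 1.9 kcal/mol in electronic energy at B3LYP-D3/TZVP in the gas phase (between the molecules of the two sides, each as the data set optimised it on its own). For the way back it gives a reverse barrier of 46.0 kcal/mol in electronic energy at B3LYP-D3/TZVP in the gas phase (above the product as the data set optimised it on its own).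

That leaves the guesses, one at a time. On the barrier: the blind forecast of 35.0 kcal/mol for the barrier in electronic energy at B3LYP-D3/TZVP in the gas phase (above the reactant as the data set optimised it on its own) came out 12.9 kcal/mol too low. On the forming bond: the blind forecast of 2.15 Å for C9-C6 at the transition state came out 0.40 Å too long. On the breaking bond: the forecast of 2.05 Å for C5-C9 came out 0.22 Å too long. On the place of the saddle point between the two sides: the blind forecast that the transition state would be central holds: this is a central transition state.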